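The reactant `N#CC[C@H:6]1[CH2:7][CH2:1][C:9]1=O` is a four-membered cyclic ketone with one substituent on its ring. C9 is the carbonyl carbon, its neighbour C6 bears the cyanomethyl group, and C7 and C1 are the two methylene groups of the ring. C6-C7 and C1-C9 break, C6-C9 rises to a double bond, and C7-C1 rises to a double bond. The products are the ketene `N#CCC=C=O` and the alkene `C=C`.

The step drawn here, read from left to right, is a [2+2] cycloreversion of a cyclobutanone to a ketene and an alkene.

The forecaster reasoned from the unsubstituted cyclobutanone as its reference for both quantities. The forecaster reasoned that the two ring bonds would break out of step, through a diradical-like transition state. The forecaster pictured a ring that would have to stretch far before the new double bonds could form. The forecaster expected the separated ketene and alkene to lie above the closed ketone, so the step should cost energy overall. The forecaster judged the cyano group too remote from C6 to do more than trim the barrier and the reaction energy slightly. The forecaster thought the substituted ketene would be a little more stable than the parent one. The forecaster assumed that leaving out the zero-point correction would push the reaction energy further up.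

How high, then, is the climb, and what does the whole step cost? Unless something else is named, an energy here is an electronic energy at ωB97M-V/def2-TZVP on geometries from B3LYP-D3(BJ)/def2-SVP in the gas phase, and a barrier is counted from the reactant at its lowest located minimum. For this step, the calculation finds a barrier in electronic energy above the reactant at its lowest located minimum at ωB97M-V/def2-TZVP//B3LYP-D3(BJ)/def2-SVP in the gas phase that comes to 56.2 kcal/mol. The blind forecast of 53.0 kcal/mol for the barrier in electronic energy above the reactant at its lowest located minimum at ωB97M-V/def2-TZVP//B3LYP-D3(BJ)/def2-SVP in the gas phase lies 3.2 kcal/mol under the calculated value.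

The energy balance of the step comes out as a reaction energy of 32.6 kcal/mol in electronic energy between the separate, relaxed molecules of the two sides at ωB97M-V/def2-TZVP//B3LYP-D3(BJ)/def2-SVP in the gas phase. On this quantity, the blind forecast of 25.0 kcal/mol for the reaction energy in electronic energy between the separate, relaxed molecules of the two sides at ωB97M-V/def2-TZVP//B3LYP-D3(BJ)/def2-SVP in the gas phase lies 7.6 kcal/mol under the calculated value.

That barrier is one number for one saddle point, and its value depends on the level used. Turning to the level of theory, on the geometries optimised at B3LYP-D3(BJ)/def2-SVP, the saddle point's and those of the minima on both sides, the barrier in electronic energy above the reactant at its lowest located minimum in the gas phase comes to 51.7 kcal/mol at B3LYP-D3(BJ)/def2-SVP, 57.9 kcal/mol at M06-2X/6-31G(d), 54.0 kcal/mol at M06-2X/def2-TZVP, 60.6 kcal/mol at ωB97X-D/def2-SVP and 56.2 kcal/mol at ωB97M-V/def2-TZVP. Each alternative can be set against the level that supplied the geometries. Set against B3LYP-D3(BJ)/def2-SVP, M06-2X/6-31G(d)//B3LYP-D3(BJ)/def2-SVP raises the barrier, counted from the reactant at its lowest located minimum, by 6.2 kcal/mol, both in electronic energy in the gas phase. For the same functional with its other basis set, set against B3LYP-D3(BJ)/def2-SVP, M06-2X/def2-TZVP//B3LYP-D3(BJ)/def2-SVP raises the barrier, counted from the reactant at its lowest located minimum, by 2.3 kcal/mol, both in electronic energy in the gas phase. In the remaining comparison, set against B3LYP-D3(BJ)/def2-SVP, ωB97X-D/def2-SVP//B3LYP-D3(BJ)/def2-SVP raises the barrier, counted from the reactant at its lowest located minimum, by 8.9 kcal/mol, both in electronic energy in the gas phase.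

Last comes the medium. Going from the gas phase to a conductor-like polarizable continuum model of acetonitrile at B3LYP-D3(BJ)/def2-SVP, in electronic energy, lowers the barrier, counted from the reactant at its lowest located minimum, by 2.3 kcal/mol, and going from the gas phase to the SMD (solvation model based on density) continuum model of acetonitrile at B3LYP-D3(BJ)/def2-SVP, in electronic energy, lowers the barrier, counted from the reactant at its lowest located minimum, by 1.4 kcal/mol. In the final pair, going from the gas phase to a conductor-like polarizable continuum model of toluene at B3LYP-D3(BJ)/def2-SVP, in electronic energy, lowers the barrier, counted from the reactant at its lowest located minimum, by 1.3 kcal/mol, and going from the gas phase to the SMD (solvation model based on density) continuum model of toluene at B3LYP-D3(BJ)/def2-SVP, in electronic energy, moves the barrier, counted from the reactant at its lowest located minimum, by 0.4 kcal/mol, which counts as about the same.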